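Look at the drawing with me and take in what sits at the reacting atoms: `COCC[CH2:1][C:2](=[O:5])[N-:7][N+:8](C)(C)C>>COCC[CH2:1][N:7]=[C:2]=[O:5].C[N:8](C)C`. The step drawn here, read from left to right, is a Curtius-type rearrangement of an N-acyl aminimide, the carbon group passing from the acyl carbon to nitrogen as the tertiary amine leaves. What is attached to C1? It is a methylene carbon, bonded to C2 and to a chain of two further methylene groups that ends in a methoxy group. And C2? It is the carbonyl carbon, with a double bond to O5 and single bonds to C1 and N7. N7 carries a formal negative charge and is bonded to C2 and N8. N8 carries a formal positive charge and bears three methyl groups. You begin with one molecule holding both charges, `COCC[CH2:1][C:2](=[O:5])[N-:7][N+:8](C)(C)C`, and you end with two uncharged molecules: the isocyanate `COCC[CH2:1][N:7]=[C:2]=[O:5]` and the tertiary amine `C[N:8](C)C`. Which bonds are drawn as forming or breaking? C1-N7 forms, while C1-C2 and N7-N8 break. What becomes of C2-N7, drawn single on the left? It rises to a double bond. On the right, C2 has N7 and O5 as its two neighbours, and N7 has C1 and C2. The level is B3LYP-D3(BJ)/def2-SVP throughout, and the kind of energy is electronic; every barrier is taken from the reactant at its lowest located minimum; nothing was optimised in a solvent model: the gas-phase geometries are kept, and the energy in such a model is computed on them as they are. In the gas phase this step's barrier is 32.6 kcal/mol; in a conductor-like polarizable continuum model of acetonitrile it is 38.4 kcal/mol; the shift with the change of medium is +5.8 kcal/mol. Taking the 33 counted steps of the class together, the shifts centre on a median of +5.1 kcal/mol, with eight of ten inside +4.3 kcal/mol to +6.0 kcal/mol; this step does not belong to those counted and lies within that span. As for a further step of this class, to get the barrier in the conductor-like model of acetonitrile, add 5.1 kcal/mol to the one in the gas phase, plus or minus 0.9 kcal/mol (so far does the span reach from its median); the margin speaks of the shift alone and leaves open whether the continuum model is right. This step's barrier by the rule is 32.6 kcal/mol plus 5.1 kcal/mol, which is 37.7 kcal/mol; computed in the conductor-like model of acetonitrile, the barrier is 38.4 kcal/mol; the gap, 0.7 kcal/mol, lies inside the margin; with nothing added the gap would be 5.8 kcal/mol.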